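Which bonds have to be made and broken in `C[C:10](C)([CH:11]=[CH2:2])[O:7][c:4]1c2[nH]c(=O)c(-c3ccccc3)c(O)c2[cH:9][cH:8][cH:5]1>>C[C:10](C)=[CH:11][CH2:2][C@@H:5]1[C:4](=[O:7])c2[nH]c(=O)c(-c3ccccc3)c(O)c2[CH:9]=[CH:8]1`? C2-C5 forms and C10-O7 breaks. The reaction is a Claisen rearrangement of an allyl aryl ether.

In the product O7-C4 rises to a double bond, and so does C11-C10. C2-C11 drops to a single bond. Within the ring, C4-C5 and C5-C8 drop to single bonds and C8-C9 rises to a double bond.

What sits on the reacting atoms? C10 carries two methyl groups besides O7 and C11. C2 is a terminal methylene. C5 bears one hydrogen on both sides of the arrow. C4 is joined to a ring-fusion carbon, and that carbon carries the ring nitrogen. The second ring also holds a carbonyl group, a phenyl group and a hydroxyl group, none of them labelled.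

A sceptic asks for sizes. How long is the bond that has to break, how long is the one that has to form, and what are they at the saddle point? The reactant has a C10-O7 distance of 1.46 Å at the reactant end of the path, and the product has a C2-C5 distance of 1.57 Å at the product end of the path. The saddle point shows lengths of 2.20 Å for C2-C5 and 2.16 Å for C10-O7 at the transition state.

Distances leave open how much bonding each pair of atoms shares. Here GFN2-xTB supplied the Wiberg bond orders. The saddle point has C2-C5 with a bond order of 0.32 at the transition state and C10-O7 with a bond order of 0.25. What of the oxygen and its ring carbon? The calculation finds O7-C4 with a bond order of 1.45, beside C4-C5 with a bond order of 1.22. And the three-carbon chain? It carries C11-C10 with a bond order of 1.41 and C2-C11 with a bond order of 1.49. The remaining ring bonds show C5-C8 with a bond order of 1.25 and C8-C9 with a bond order of 1.61.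

How high is the barrier, and where does the product lie? Before any energy is named, note that the zero is the minimum at the reactant end of the path, the scale gas-phase electronic energy, save where noted. OrbMol v2, a neural network potential, gave the geometries and energies. The calculation puts the step at a barrier of 30.6 kcal/mol. For the product side it comes to a 5.3 kcal/mol reaction energy between the minima at the two ends of the path. Only one starting conformer was followed. The potential was trained to reproduce ωB97M-V/def2-TZVPD results. The numbers include one correction fitted to DFT on like steps: the energy of the saddle point was lowered by three tenths of a kcal/mol.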